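Notes to self, starting at the reactant end of the path, where every bond stands as drawn on the left. The reaction: `C[C:1]#[N+:2][N-:8][C:10](c1ccccc1)=[C:6](C)[CH3:4]>>C/[CH:1]=[N:2]/[N:8]=[C:10](/c1ccccc1)[C:6](C)=[CH2:4]`. As drawn, from left to right, this step is a [1,6] shift of hydrogen from a methyl group, cis to the dipole on the far carbon of the vinyl group, to the nitrile carbon of an N-vinyl nitrile imine, giving an azine. This shift is one of two rival steps of this nitrile imine, and this calculation does not show it to beat the other, ring closure to a 4H-pyrazole.

Left side, atom by atom. C1 carries a methyl group and a triple bond to N2. N2 has the formal plus charge and N8 the formal minus, with a single bond between them. N8 is joined to C10, which bears the phenyl group and has a double bond to C6. C6 bears two methyl groups, and C4 is the carbon of one of them, with H4 among its three hydrogens.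

Right side. The former H4 is now bonded to C1, which keeps its methyl group and has a double bond to N2. N8 has a double bond to C10, C6 has a double bond to C4, and C4 is a methylene end. Neither nitrogen has a formal charge here.

One bond forms and one breaks: H4-C1 forms and H4-C4 breaks. The chain between those two carbons runs C4, C6, C10, N8, N2, C1, six atoms counted with both ends. Along it C4-C6 rises to a double bond, C10-N8 rises to a double bond and C6-C10 drops to a single bond, while N2-C1 goes from triple to double as drawn.

Conventions for these notes: energies are given in electronic energy at B3LYP-D3(BJ)/def2-SVP in the gas phase and a barrier is counted from the minimum at the reactant end of the path, unless something else is named. Likewise, by bond order is meant the Wiberg bond order in the IAO basis.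

Now the path. Look at H4 and its two carbons, C4 and C1. At 6% of the stretch of the path in which the bonds change, the electronic energy at B3LYP-D3(BJ)/def2-SVP in the gas phase is 8.9 kcal/mol above the minimum at the reactant end of the path, with H4-C1 at 1.96 Å (bond order 0.06), H4-C4 at 1.12 Å (0.88).

Where does the transition state lie? The transition state comes at 50% of the stretch of the path in which the bonds change. And how far have the bond changes come there? Judged by how far the bond changes have come at the transition state, 44% on average (under 40% early, over 60% late), the transition state is central; the per cent of the stretch says where it lies on the way, which is another measure.

How high is the barrier? The calculation puts the climb at a barrier of 18.0 kcal/mol at B3LYP-D3(BJ)/def2-SVP in the gas phase, in electronic energy, above the minimum at the reactant end of the path. Beside it stands a barrier of 21.5 kcal/mol at ωB97M-V/def2-TZVP//B3LYP-D3(BJ)/def2-SVP in the gas phase, in electronic energy, above the minimum at the reactant end of the path. Along the path the bonds change in one stage.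

Now H4 again, with C1 and C4. At 97% of the stretch of the path in which the bonds change, the electronic energy at B3LYP-D3(BJ)/def2-SVP in the gas phase is 1.1 kcal/mol above the minimum at the reactant end of the path, with H4-C1 at 1.10 Å (bond order 0.87), H4-C4 at 2.01 Å (0.04). From the point at 97% of that stretch the energy has 26.7 kcal/mol yet to fall to the minimum at the product end of the path. For the step as drawn, the calculation has a reaction energy of -25.6 kcal/mol at B3LYP-D3(BJ)/def2-SVP in the gas phase, in electronic energy, between the minima at the two ends of the path.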